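Notes on one ring opening with two ways out. What the two paths share is a lot: the same starting molecule, `O=C1C=C(Oc2ccccc2)[C@H]1F`, and the same list of changing bonds. The ring has four atoms, all carbon, and one of them is a ketone carbon. With labels the reactant reads `O=[C:1]1[CH:4]=[C:3](Oc2ccccc2)[C@H:2]1F`. C1 is the ketone carbon, C2 carries the fluorine and one hydrogen, C3 carries the phenoxy group, and C4 carries the other ring hydrogen and is double-bonded to C3. C2 is the one stereocentre as drawn.

Now the bonds. C1-C2 breaks. C1-C4 rises to a double bond. C3-C2 rises to a double bond. C4-C3 drops to a single bond. The ring is gone at the end of this, and C1 is the central carbon of a ketene. C2 is the terminal carbon of an alkene and keeps its fluorine. The phenoxy group stays on C3, the ketone oxygen stays on C1, and the phenyl ring takes no part in the list of changes.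

The fork sits at C2. Its fluorine and its hydrogen can end up on either side of the double bond to C3, and that choice names the path. Written out, the Z-alkene path is `O=[C:1]1[CH:4]=[C:3](Oc2ccccc2)[C@H:2]1F>>O=[C:1]=[CH:4]/[C:3](Oc1ccccc1)=[CH:2]/F` and the E-alkene path is `O=[C:1]1[CH:4]=[C:3](Oc2ccccc2)[C@H:2]1F>>O=[C:1]=[CH:4]/[C:3](Oc1ccccc1)=[CH:2]\F`. The drawn start gives no way to tell the two apart, and the bond list is identical. Open questions for later me: how far has the breaking bond got at each transition state, how high is each barrier, and what separates the two saddle points?

Start with the one bond that breaks and track it along each path. The bond orders are of Wiberg's kind, in the IAO basis, at B3LYP-D3(BJ)/def2-SVP. On the Z-alkene path, C1-C2 has covered 59% of the way to its product bond order at the Z-alkene transition state. Same question for the other path: C1-C2 has covered 60% of the way to its product bond order at the E-alkene transition state.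

Next, the heights of these two saddle points. Energies are given in electronic energy at ωB97M-V/def2-TZVP//B3LYP-D3(BJ)/def2-SVP in the gas phase, unless something else is named, and a barrier is counted from the reactant at its lowest located minimum. Putting the two paths side by side, going from the Z-alkene path to the E-alkene path raises the barrier in electronic energy above the reactant at its lowest located minimum at ωB97M-V/def2-TZVP//B3LYP-D3(BJ)/def2-SVP in the gas phase by 9.3 kcal/mol, from 24.8 kcal/mol to 34.1 kcal/mol. For the verdict, the Z-alkene path is favoured over the E-alkene path, of the paths computed.

What sets the two transition states apart? Start with where each one stands between reactant and product: the Z-alkene transition state is central, and the E-alkene transition state is late. Then the breaking bond, compared directly: the share of its change in bond order that C1-C2 has made at the Z-alkene transition state, 59%, and that at the E-alkene transition state, 60%, are about the same. What about the two product sides? Here the reaction energy in electronic energy between the separate, relaxed molecules of the two sides at ωB97M-V/def2-TZVP//B3LYP-D3(BJ)/def2-SVP in the gas phase on the E-alkene path, 2.4 kcal/mol, is lower than that on the Z-alkene path, 4.5 kcal/mol. One more pair to keep beside the gap: the barrier in electronic energy above the reactant at its lowest located minimum at B3LYP-D3(BJ)/def2-SVP in the gas phase on the Z-alkene path, 22.6 kcal/mol, is lower than that on the E-alkene path, 31.9 kcal/mol.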